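Let us start with what you can read off the board. You have two molecules, `N#CC[C:5](CC#N)=[S+:9][O-:1]` and `COC[C:5](COC)=[S+:9][O-:1]`, and each meets the same partner, `[CH:4]#[C:3]C(F)(F)F`. In both, C5 is doubly bonded to S9, and S9 carries O1. The partner has its trifluoromethyl group on C3 and a hydrogen on C4. Which bonds are new? C5-C4 forms, O1-C3 forms, and the product is a ring of five atoms with S9 in it.

So what is changed? The two arms on C5, and nothing else: cyanomethyl in one member, methoxymethyl in the other. Each arm sits directly on an atom that gains a bond, and one saturated carbon stands between C5 and the cyano group or the ether oxygen.

What would you expect from the structures alone? The forecaster reasoned that the trifluoromethyl group would make this alkyne an electron-poor partner. It reasoned that the barrier would depend mainly on how readily the other molecule gives up electron density. It argued that two cyanomethyl arms would pull electron density away from C5 through that one saturated carbon. The forecaster thought that methoxymethyl arms would withdraw only weakly and would leave C5 more nucleophilic. The forecaster expected the methoxymethyl member to have the lower barrier, and it expected a moderate gap between the two members.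

For every energy that comes now, barriers are counted from the separated molecules; unless something else is named they are given in electronic energy, in the gas phase, at ωB97M-V/def2-TZVP//B3LYP-D3(BJ)/def2-SVP. First, the order of the two members: the blind forecast that the methoxymethyl member would have the lower barrier holds: the barrier in electronic energy above the separated molecules at ωB97M-V/def2-TZVP//B3LYP-D3(BJ)/def2-SVP in the gas phase for the cyanomethyl member, 20.4 kcal/mol, is higher than that for the methoxymethyl member, 18.1 kcal/mol. The blind forecast of 3.0 kcal/mol for the gap by which the methoxymethyl member would lie below the other, both barriers taken in electronic energy above the separated molecules at ωB97M-V/def2-TZVP//B3LYP-D3(BJ)/def2-SVP in the gas phase, came out 0.7 kcal/mol too large, which counts as a hit. Swap the cyanomethyl arms for methoxymethyl arms and the barrier in electronic energy above the separated molecules at ωB97M-V/def2-TZVP//B3LYP-D3(BJ)/def2-SVP in the gas phase of the methoxymethyl member lies 2.3 kcal/mol below that of the cyanomethyl member.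

Now look at each member's transition state. By bond order is meant the Wiberg bond order in the IAO basis, by charge the IAO charge, at B3LYP-D3(BJ)/def2-SVP. The transition state is early in both members. What of C5-C4 and O1-C3, the two forming bonds, and of the charges on C4 and C3? The two members are about the same in the mean share of their change in bond order that the two forming bonds have made, the charge on C4, the charge on C3 and the synchronicity, all at the transition state.

The atom that carries the arms comes next: the charge on C5 at the transition state of the methoxymethyl member, -0.15 e, is more negative than that at the transition state of the cyanomethyl member, -0.12 e. Turn to the oxygen end and you find -0.67 e on O1 at the transition state of the cyanomethyl member beside -0.69 e on O1 at the transition state of the methoxymethyl member.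

Where does the step end? The reaction energy in electronic energy between the separate, relaxed molecules of the two sides at ωB97M-V/def2-TZVP//B3LYP-D3(BJ)/def2-SVP in the gas phase for the cyanomethyl member, -57.0 kcal/mol, is higher than that for the methoxymethyl member, -59.0 kcal/mol.

One last pair of barriers, for you to set beside the first. The barrier in electronic energy above the separated molecules at B3LYP-D3(BJ)/def2-SVP in the gas phase for the methoxymethyl member, 8.0 kcal/mol, is lower than that for the cyanomethyl member, 10.7 kcal/mol.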